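How do these two molecules join up, and how high is the barrier on the way?

Let us begin at the reactant end of the path, where every bond is still as drawn. The reaction we are following is `C[C:4]#[N+:6][CH2-:9].C[C:8]#[C:7]c1ccc(Cl)cc1>>C[C:4]1=[N:6][CH2:9][C:8](C)=[C:7]1c1ccc(Cl)cc1`. As drawn, from left to right, this step is a 1,3-dipolar cycloaddition of a nitrile ylide to an alkyne.

In `C[C:4]#[N+:6][CH2-:9]` the carbon C4 carries a methyl group and is triple-bonded to N6, which bears the formal positive charge. N6 is joined to the methylene carbon C9, which bears the formal negative charge. The chain of three atoms has a carbon at each end. In `C[C:8]#[C:7]c1ccc(Cl)cc1` the triple bond runs between C8, which carries a methyl group, and C7, which carries the para-chlorophenyl group.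

Now compare the two sides of the arrow. C4-C7 and C9-C8 are the two new bonds on the right. C7-C8 and C4-N6 are each drawn triple on the left and double on the right. The product, `C[C:4]1=[N:6][CH2:9][C:8](C)=[C:7]1c1ccc(Cl)cc1`, is a five-membered ring with one nitrogen in it, and it carries no formal charges.

We will want numbers for this. Here are the conventions we will use: the level is B3LYP-D3(BJ)/def2-SVP in the gas phase and the energies are given in electronic energy, unless something else is named; a barrier is counted from the complex of the two partners. Also, by bond order is meant the Wiberg bond order in the IAO basis, by charge the IAO charge.

With that settled, we can walk along the path. Where does the transition state lie? The transition state comes at 28% of the stretch of the path in which the bonds change.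

Now look at the atoms of the two new bonds, C4 with C7 and C9 with C8. 28% into the stretch of the path in which the bonds change, the electronic energy at B3LYP-D3(BJ)/def2-SVP in the gas phase stands at 12.6 kcal/mol above the complex of the two partners; C4-C7 is 2.48 Å long (bond order 0.16), C9-C8 is 2.46 Å long (0.22).

How high is the barrier, then? The climb comes out as a 12.6 kcal/mol barrier in electronic energy above the complex of the two partners at B3LYP-D3(BJ)/def2-SVP in the gas phase. Beside it stands a 13.9 kcal/mol barrier in electronic energy above the complex of the two partners at ωB97M-V/def2-TZVP//B3LYP-D3(BJ)/def2-SVP in the gas phase.

How far have the two forming bonds come at the transition state? The two forming bonds have made 18% of their change in bond order at the transition state, on average: by that measure (under 40% early, over 60% late) it is early; where it lies on the way, in per cent of the stretch, is another measure. The path has a single stage.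

Let us go on along the path and look again at C4-C7 and C9-C8. 97% into the stretch of the path in which the bonds change, the electronic energy at B3LYP-D3(BJ)/def2-SVP in the gas phase stands at 60.4 kcal/mol below the complex of the two partners; C4-C7 is 1.66 Å long (bond order 0.95), C9-C8 is 1.55 Å long (0.98).

The point at 97% of that stretch is not the path's end: its energy stands 23.1 kcal/mol above the minimum at the product end of the path. For the whole step the calculation gives a reaction energy in electronic energy between the minima at the two ends of the path at B3LYP-D3(BJ)/def2-SVP in the gas phase that comes to -83.5 kcal/mol.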